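`C[N+:9](=[CH2:1])[N-:7]C(=O)C(F)(F)F.COC(=O)OC[C:2]#[CH:8]>>COC(=O)OC[C:2]1=[CH:8][N:7](C(=O)C(F)(F)F)[N:9](C)[CH2:1]1`

`C[N+:9](=[CH2:1])[N-:7]C(=O)C(F)(F)F.FC(F)(F)OC[C:2]#[CH:8]>>C[N:9]1[CH2:1][C:2](COC(F)(F)F)=[CH:8][N:7]1C(=O)C(F)(F)F`

The two reactions drawn here belong to one class: read from left to right, each is a 1,3-dipolar cycloaddition of an azomethine imine to an alkyne.

The azomethine imine is the same molecule in both reactions: a chain of C1, N9 and N7 in which the methylene carbon C1 is double-bonded to N9, N9 carries a methyl group and a formal positive charge, and N7 carries a formal negative charge and a trifluoroacetyl group. The alkyne is also built alike in both reactions as far as its propargylic carbon: C8 is the terminal carbon and bears a hydrogen, C8 is triple-bonded to C2, and C2 is bonded to a methylene carbon. The bond changes are common to the two reactions. C1-C2 forms and N7-C8 forms; C1-N9 drops to a single bond, C2-C8 drops to a double bond, and no bond breaks. The formal charges on N9 and N7 disappear. The one group that is changed is the substituent on the methylene carbon attached to C2. In the methoxycarbonyloxy member it is a carbonate unit, whose oxygen links that methylene carbon to a carbonyl carbon bearing a methoxy group. In the trifluoromethoxy member, the oxygen links that methylene carbon to a trifluoromethyl group. In each member the changed group stands one carbon away from C2, on an atom that gains no bond. Each product is a five-membered ring of three carbon atoms and two neighbouring nitrogen atoms, with one carbon-carbon double bond. In that ring, C2 keeps the side chain with the changed group, N7 keeps the trifluoroacetyl group and N9 keeps the methyl group.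

The zero of both barriers is the separated molecules; the barriers are given at B3LYP-D3(BJ)/def2-SVP, in the gas phase, all of them; both kinds of energy rest on the geometries computed at B3LYP-D3(BJ)/def2-SVP, and the harmonic frequencies are computed there too; which barrier is the lower is said only for gaps over 1.0 kcal/mol; the free energies are for 298.15 K, each molecule taken as an ideal gas at 1 atm; the free energy, unlike the electronic energy, counts that two separate molecules give up free motion to reach one saddle point. For the methoxycarbonyloxy member the barrier in electronic energy is 3.4 kcal/mol, for the trifluoromethoxy member it is 2.9 kcal/mol, a gap of 0.5 kcal/mol: too close to call. In free energy the barrier is 18.4 kcal/mol for the methoxycarbonyloxy member and 17.3 kcal/mol for the trifluoromethoxy member; the trifluoromethoxy member's is the lower by 1.1 kcal/mol. Going from electronic energy to free energy, the barrier of the methoxycarbonyloxy member moves by +15.0 kcal/mol, that of the trifluoromethoxy member by +14.4 kcal/mol; the gap, the trifluoromethoxy member's barrier less the methoxycarbonyloxy member's, goes from -0.5 kcal/mol to -1.1 kcal/mol: a move of 0.6 kcal/mol. Across 147 counted pairs of 168 reactions in this class, a gap moves by 0.6 kcal/mol in the median where a barrier moves by 13.7 kcal/mol (sizes alone), and by 1.0 kcal/mol or less in eight pairs of ten; of the 103 pairs with a called gap in electronic energy the order is the same in free energy for 92, the other way round for none and too close to call for 11; this pair is among those counted. With a further pair of the class in view, the estimate of the gap in free energy is the gap in electronic energy, to within 1.0 kcal/mol in eight cases of ten; a single barrier is another matter: its median move, 13.7 kcal/mol, is at least twice the gap's, 0.6 kcal/mol; the 1.0 kcal/mol comes from the spread of the gaps' moves and says nothing of the error of the harmonic treatment. With 0.6 kcal/mol, the move of this pair's gap lies within the allowance of 1.0 kcal/mol; in electronic energy the two are too close to call; in free energy the trifluoromethoxy member has the lower barrier.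

How often such an estimate holds was counted on some computed cases of the class; for further cases it may hold less often.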